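`Fc1cccc(/[CH:6]=[S+:9]/[O-:2])c1.CS[CH:5]=[CH2:7]`

Five atoms make up the ring in which the bonds change: C6, S9 and O2 from one partner, C5 and C7 from the other. The reaction as drawn is `Fc1cccc(/[CH:6]=[S+:9]/[O-:2])c1.CS[CH:5]=[CH2:7]>>CS[C@@H:5]1[O:2][S:9][C@H:6](c2cccc(F)c2)[CH2:7]1`. The step drawn here, read from left to right, is a 1,3-dipolar cycloaddition of a sulfine (a thiocarbonyl oxide) to an alkene.

On the left stand two molecules. The sulfine `[O-:2]/[S+:9]=[CH:6]/c1cccc(F)c1` has C6 doubly bonded to S9, and S9 singly bonded to O2; S9 bears the formal positive charge and O2 the formal negative one. C6 also carries a hydrogen and the fluorinated benzene ring. The alkene `[CH2:7]=[CH:5]SC` has C5 doubly bonded to C7; C5 carries the methylthio group and C7 is the methylene end. O2 and C5 share no bond on the left, and neither do C6 and C7. On the right stands `CS[C@H:5]1[CH2:7][C@@H:6](c2cccc(F)c2)[S:9][O:2]1`, a ring of five atoms in which C5 is bonded to O2 and C7, and C6 to S9 and C7. S9 stays bonded to C6 and O2 in that ring. Reading the two sides against each other, C6-C7 forms and O2-C5 forms, while C6-S9 drops to a single bond and C7-C5 drops to a single bond. The fluorinated ring and the methylthio group stay where they are drawn, on C6 and on C5. The computed transition state is endo.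

Two conventions are needed before the path can be followed. For the energies, the level is B3LYP-D3(BJ)/def2-SVP in the gas phase and the energies are given in electronic energy, unless something else is named; a barrier is counted from the complex of the two partners. For the bonds, bond orders are Wiberg bond orders in the IAO basis and charges are IAO charges.

Where does the transition state lie? The transition state comes at 36% of the stretch of the path in which the bonds change. The atoms to look at there are C6 and C7, then O2 and C5: at 36% of the stretch of the path in which the bonds change the electronic energy at B3LYP-D3(BJ)/def2-SVP in the gas phase is 10.9 kcal/mol above the complex of the two partners, with C6-C7 at 2.01 Å (bond order 0.52), O2-C5 at 2.52 Å (0.20).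

How high is that climb? This step carries a barrier of 10.9 kcal/mol in electronic energy above the complex of the two partners at B3LYP-D3(BJ)/def2-SVP in the gas phase. Beside it stands a barrier of 16.2 kcal/mol in electronic energy above the complex of the two partners at ωB97M-V/def2-TZVP//B3LYP-D3(BJ)/def2-SVP in the gas phase.

How far have the bond changes come at that point? Judged by how far the bond changes have come, the transition state is early.

Do C6-C7 and O2-C5 change together, or one after the other? Along the path O2-C5 lags behind C6-C7. C6-C7 is half changed at 36% of the stretch of the path in which the bonds change, and O2-C5 is half changed at 69% of that stretch. Along the path the bonds change in one stage.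

Which lengths do C6-C7 and O2-C5 reach near the close of the stretch? In the calculation, at 97% of the stretch of the path in which the bonds change the electronic energy at B3LYP-D3(BJ)/def2-SVP in the gas phase is 22.7 kcal/mol below the complex of the two partners, with C6-C7 at 1.56 Å (bond order 0.97), O2-C5 at 1.59 Å (0.86). At 97% of that stretch the path is not yet at its end: the energy there lies 9.5 kcal/mol above the minimum at the product end of the path. The calculation gives a reaction energy of -32.2 kcal/mol in electronic energy between the minima at the two ends of the path at B3LYP-D3(BJ)/def2-SVP in the gas phase.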